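What is "the barrier" of this step, and how many numbers can that one word stand for?

In `FC(F)(F)[C:4]#[CH:6].C[B:9](C)[Br:7]>>C[B:9](C)/[CH:6]=[C:4](/C(F)(F)F)[Br:7]`, C6-B9 and C4-Br7 form and B9-Br7 breaks. C6-C4, drawn triple on the left, is drawn double on the right. As drawn, from left to right, this step is a haloboration of an alkyne, boron and the halogen adding to one side over four centres. C4 carries the trifluoromethyl group, C6 carries a hydrogen, and the two methyl groups stay on B9 from start to end. In the product, B9 and Br7 stand on the same side of the double bond.

How high does the saddle point lie above the two molecules? How does that height move with the kind of energy, with the level and with the medium? To fix a starting point, unless the sentence names something else, read every energy as electronic energy at ωB97M-V/def2-TZVP on geometries from B3LYP-D3(BJ)/def2-SVP in the gas phase and every barrier as measured from the separated molecules. On that footing the calculation gives a barrier that comes to 18.8 kcal/mol in electronic energy above the separated molecules at ωB97M-V/def2-TZVP//B3LYP-D3(BJ)/def2-SVP in the gas phase.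

Now the kinds of energy, one at a time. The vibrational ground state enters with a barrier that comes to 19.5 kcal/mol in electronic energy with zero-point energy above the separated molecules at ωB97M-V/def2-TZVP//B3LYP-D3(BJ)/def2-SVP in the gas phase.

The enthalpy of activation is the difference in enthalpy between the saddle point and the separated molecules, the heat taken up on reaching the saddle point at constant pressure. The calculation arrives at a barrier that comes to 19.0 kcal/mol in enthalpy above the separated molecules at ωB97M-V/def2-TZVP//B3LYP-D3(BJ)/def2-SVP in the gas phase.

Free energy is the next kind, and it comes with a barrier that comes to 31.8 kcal/mol in free energy (harmonic, 1 atm) above the separated molecules at ωB97M-V/def2-TZVP//B3LYP-D3(BJ)/def2-SVP in the gas phase. What happens once the low modes get another treatment? The answer is a barrier that comes to 32.3 kcal/mol in free energy (low modes after Grimme, 1 atm) above the separated molecules at ωB97M-V/def2-TZVP//B3LYP-D3(BJ)/def2-SVP in the gas phase.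

The standard state is the remaining choice. With the harmonic treatment the step has a barrier that comes to 29.9 kcal/mol in free energy (harmonic, 1 M) above the separated molecules at ωB97M-V/def2-TZVP//B3LYP-D3(BJ)/def2-SVP in the gas phase. With the low modes treated as before, the step has a barrier that comes to 30.4 kcal/mol in free energy (low modes after Grimme, 1 M) above the separated molecules at ωB97M-V/def2-TZVP//B3LYP-D3(BJ)/def2-SVP in the gas phase.

The level of theory is the next thing to vary, with the structures left as they are. On the geometries optimised at B3LYP-D3(BJ)/def2-SVP, the saddle point's and those of the minima on both sides, the barrier in electronic energy above the separated molecules in the gas phase comes to 16.0 kcal/mol at B3LYP-D3(BJ)/def2-SVP, 21.5 kcal/mol at B3LYP/6-31G(d), 18.9 kcal/mol at ωB97X-D/def2-SVP, 21.4 kcal/mol at ωB97X-D/def2-TZVP and 18.8 kcal/mol at ωB97M-V/def2-TZVP. Each of these can also be read as a shift. For the first comparison, going from B3LYP-D3(BJ)/def2-SVP to B3LYP/6-31G(d)//B3LYP-D3(BJ)/def2-SVP, in electronic energy in the gas phase, raises the barrier, counted from the separated molecules, by 5.5 kcal/mol. Another functional and basis set come next: going from B3LYP-D3(BJ)/def2-SVP to ωB97X-D/def2-TZVP//B3LYP-D3(BJ)/def2-SVP, in electronic energy in the gas phase, raises the barrier, counted from the separated molecules, by 5.4 kcal/mol.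

The medium comes at the end, with two solvents. In the first solvent, going from the gas phase to the SMD (solvation model based on density) continuum model of acetonitrile at B3LYP-D3(BJ)/def2-SVP, in electronic energy, moves the barrier, counted from the separated molecules, by 0.6 kcal/mol: the two values count as about the same. Turning to the other solvent, going from the gas phase to the SMD (solvation model based on density) continuum model of toluene at B3LYP-D3(BJ)/def2-SVP, in electronic energy, moves the barrier, counted from the separated molecules, by 0.1 kcal/mol: the two values count as about the same.

The path ends with a -19.2 kcal/mol reaction energy in electronic energy between the minima at the two ends of the path at B3LYP-D3(BJ)/def2-SVP in the gas phase. The step shows a -17.7 kcal/mol reaction energy in electronic energy between the minima at the two ends of the path at ωB97M-V/def2-TZVP//B3LYP-D3(BJ)/def2-SVP in the gas phase.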